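For the step `c1ccc([C:2]2=[CH:8][CH:9]=[CH:4]C2)cc1.[CH2:5]=[O:7]>>c1ccc([C@@:2]23C[C@@H:4]([CH:9]=[CH:8]2)[O:7][CH2:5]3)cc1`, which bonds have to be made and broken, and how does this step stand in its class?

The step drawn here, read from left to right, is a hetero-Diels-Alder reaction of a diene with a heterodienophile.

C2-C5 and C4-O7 are the two new bonds. No pair of atoms comes apart outright: C5-O7 drops to a single bond, C2-C8 drops to a single bond and C9-C4 drops to a single bond, while C8-C9 rises to a double bond. Two molecules stand on the left. The diene is a five-membered carbon ring with two double bonds, one methylene group and a phenyl group as its one substituent. The heterodienophile is formaldehyde, whose carbon carries two hydrogens. C2 carries the phenyl group and is bonded to the ring methylene; C4 carries one hydrogen and is bonded to that same methylene. C5 is the formaldehyde carbon and O7 its oxygen. One molecule stands on the right, a bridged bicycle: the methylene alone links C2 and C4, the pair C8 and C9 links them by a second path, and the pair C5 and O7 by a third. C2 is bonded to four carbons there, one of them in the phenyl group, while C4 is bonded to oxygen, two carbons and one hydrogen.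

A reaction energy is the difference between the separate, relaxed molecules of the two sides; electronic energies in the gas phase are used throughout; one set of geometries, optimised at B3LYP-D3(BJ)/def2-SVP, serves both levels.

At B3LYP-D3(BJ)/def2-SVP this step's reaction energy is -9.0 kcal/mol; at B3LYP-D3(BJ)/def2-TZVP it is -4.0 kcal/mol: the reaction energy shifts by +5.0 kcal/mol.

In this class, with 648 steps counted, shifts run from +4.2 kcal/mol to +7.8 kcal/mol in eight cases of ten, with a median of +6.6 kcal/mol; this step is among those counted and lies inside that span.

For a further step of this class, the estimate of the reaction energy at B3LYP-D3(BJ)/def2-TZVP is the value at B3LYP-D3(BJ)/def2-SVP plus 6.6 kcal/mol; 2.4 kcal/mol is the margin, that span's farthest reach from its median; the margin tells how well the one level can stand in for the other in this class, not how accurate either is.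

On this step: -9.0 kcal/mol plus 6.6 kcal/mol gives -2.4 kcal/mol; the calculation at B3LYP-D3(BJ)/def2-TZVP has -4.0 kcal/mol, a gap of 1.6 kcal/mol, inside the margin. With the geometries unchanged, a better level, ωB97M-V/def2-TZVP, gives this step a reaction energy of -13.7 kcal/mol.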